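Notes to self on the boat path of this rearrangement, `C[C@:5](c1ccoc1)([CH2:3][CH:4]=[CH2:6])[CH:2]=[CH2:7]>>C/[C:5](c1ccoc1)=[CH:2]/[CH2:7][CH2:6][CH:4]=[CH2:3]`.

Start with what sits where in `C[C@:5](c1ccoc1)([CH2:3][CH:4]=[CH2:6])[CH:2]=[CH2:7]`. C5 is a quaternary carbon with four carbon neighbours: a methyl group, a furan ring attached through a ring carbon, the methylene C3 of an allyl arm, and C2 of a vinyl arm. The allyl arm runs C3, C4, C6, with the double bond drawn between C4 and C6. The vinyl arm is C2 and C7, drawn as a double bond. Counting around C5, C3, C4, C6, C7, C2 gives the six reacting atoms, and at the transition state they make a ring of six atoms in the boat shape.

The bonds as drawn: C3-C5 breaks. C6-C7 forms. C4-C3 rises to a double bond, and C5-C2 rises to a double bond. C6-C4 drops to a single bond, and C2-C7 drops to a single bond. In `C/[C:5](c1ccoc1)=[CH:2]/[CH2:7][CH2:6][CH:4]=[CH2:3]` the new double bond at C5 stands next to the furan ring and still carries the methyl group.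

What one would expect from the structures alone, going by a blind forecast. The forecaster reasoned that the methyl and furyl groups on C5 should stabilise radical character growing there as C3-C5 gives way. It therefore expected the loss of C3-C5 to run ahead of the making of C6-C7. The forecaster thought both changes would still pass through a single saddle with no intermediate. For the barrier, the forecaster pictured an unsubstituted boat case as its reference, and it expected the substituents on C5 to bring the value down from there. The forecaster argued that the conjugated product should make the step downhill, and that this would put the transition state before the midpoint of the path.

Now along the path. Conventions for my own later use: what follows is electronic energy at B3LYP-D3(BJ)/def2-SVP in the gas phase wherever nothing else is named, with each barrier counted from the minimum at the reactant end of the path. Also, the bond orders are of Wiberg's kind, in the IAO basis.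

The place to look at the reactant end of the stretch is the pair of sigma bonds: at 4% of the stretch of the path in which the bonds change the electronic energy at B3LYP-D3(BJ)/def2-SVP in the gas phase is 18.5 kcal/mol above the minimum at the reactant end of the path, with C6-C7 at 2.76 Å (bond order 0.02), C3-C5 at 1.72 Å (0.86).

Next question: how high is the top? The calculation gives a barrier in electronic energy above the minimum at the reactant end of the path at B3LYP-D3(BJ)/def2-SVP in the gas phase that comes to 35.6 kcal/mol. A single point on the same geometry yields a barrier in electronic energy above the minimum at the reactant end of the path at ωB97M-V/def2-TZVP//B3LYP-D3(BJ)/def2-SVP in the gas phase that comes to 45.5 kcal/mol. On the height, the blind forecast of 34.0 kcal/mol for the barrier in electronic energy above the minimum at the reactant end of the path at B3LYP-D3(BJ)/def2-SVP in the gas phase lies 1.6 kcal/mol under the calculated value and counts as a hit.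

Where along the stretch does that top lie? The blind forecast that the transition state would be early does not hold: judged by how far the bond changes have come, the transition state is central.

Now the sequence of the two sigma bonds. The forecast that C3-C5 would change before C6-C7 along the path holds: along the path C3-C5 changes before C6-C7. The positions behind this: C3-C5 is half changed at 40% of the stretch of the path in which the bonds change, and C6-C7 is half changed at 62% of that stretch.

Is there any stop on the way? The blind forecast that the path would run in one stage holds: along the path the bonds change in one stage.

Finally the product end, with the same two bonds to look at: at 96% of the stretch of the path in which the bonds change the electronic energy at B3LYP-D3(BJ)/def2-SVP in the gas phase is 13.2 kcal/mol above the minimum at the reactant end of the path, with C6-C7 at 1.74 Å (bond order 0.88), C3-C5 at 2.70 Å (0.03).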